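`CCOc1cccc([C:1]#[N+:5][S-:6])c1.Cl[C:8]#[CH:7]>>CCOc1cccc(-[c:1]2[n:5][s:6][cH:7][c:8]2Cl)c1`

`CCOc1cccc([C:1]#[N+:5][S-:6])c1.Br[C:8]#[CH:7]>>CCOc1cccc(-[c:1]2[n:5][s:6][cH:7][c:8]2Br)c1`

The pair shown is made of two reactions of a single class: from left to right as drawn, a 1,3-dipolar cycloaddition of a nitrile sulfide to an alkyne each time.

The nitrile sulfide on the left-hand side is the same molecule in the chloro member and in the bromo member: a benzene ring carrying an ethoxy group is attached to C1, C1 and N5 are triply bonded, and N5 is bonded to S6, with a formal plus charge on N5 and a formal minus charge on S6. The other molecule on the left is an alkyne, with C7 bearing a hydrogen and C8 bearing a halogen. The right-hand side of each reaction is one molecule, with a five-membered ring made of C1, N5, S6, C7 and C8. Two bonds are new, the same two in both members: C1-C8 forms, and S6-C7 forms. C1-N5 and C8-C7 are drawn as triple bonds on the left-hand side and as ring bonds on the right-hand side. Both of those atom pairs are still bonded in the product, so no connection between atoms is gone. The formal charges on N5 and S6 are absent from the right-hand side.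

One group differs: the halogen on C8, chlorine in the chloro member and bromine in the bromo member. On the left-hand side it sits directly on C8, an alkyne carbon and one of the atoms that takes a new bond. On the right-hand side it is on that same atom, now a ring carbon, with C1 and C7 as its ring neighbours.

A difference of 1.0 kcal/mol or less is too close to call; above that, the lower reaction energy is the more negative or less positive one; only the level changes; the reaction energies stay electronic and in the gas phase; both reaction energies are defined alike: the difference between the separate, relaxed molecules of the two sides, with the left-hand side subtracted; reactants and products keep the structures optimised at B3LYP-D3(BJ)/def2-SVP, at whichever level their energy is computed.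

For the reaction energy at B3LYP/def2-SVP the calculation returns -75.4 kcal/mol for the chloro member and -74.2 kcal/mol for the bromo member, so that the chloro member lies 1.2 kcal/mol lower.

The chloro member's reaction energy at B3LYP-D3(BJ)/def2-SVP amounts to -83.5 kcal/mol, the bromo member's to -82.8 kcal/mol; the two differ by 0.7 kcal/mol: too close to call.

Run the bromo member's reaction forwards and the chloro member's backwards, on paper: the energy of that exchange is the bromo member's reaction energy less the chloro member's.

The chloro member's reaction energy shifts by -8.1 kcal/mol between B3LYP/def2-SVP and B3LYP-D3(BJ)/def2-SVP; the bromo member's shifts by -8.6 kcal/mol; the difference between the two changes by 0.5 kcal/mol, from +1.2 kcal/mol to +0.7 kcal/mol.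

For this class the count runs over 363 pairs, which draw on 281 reactions: a reaction energy shifts by 8.2 kcal/mol in the median, a difference by 0.3 kcal/mol (sizes only); eight in ten differences change by 0.9 kcal/mol at most; of 216 pairs with a lower member at B3LYP/def2-SVP, that member is still the lower at B3LYP-D3(BJ)/def2-SVP in 176, the other one in none, and the call is too close in 40; this pair was itself counted.

For one more pair from the class, take the difference as it stands at B3LYP/def2-SVP and use that value at B3LYP-D3(BJ)/def2-SVP: eight pairs out of ten stay within 0.9 kcal/mol; in 176 of the 216 ranked pairs the lower member stays the same; the 0.3 kcal/mol of a difference compares with 8.2 kcal/mol for a reaction energy on its own: at least double; whether either level is right in itself, these counts do not say.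

In this pair the difference changes by 0.5 kcal/mol, within the rule's 0.9 kcal/mol; at B3LYP/def2-SVP the lower reaction energy belongs to the chloro member; at B3LYP-D3(BJ)/def2-SVP the call is too close.

How often such an estimate holds was counted on some computed cases of the class; for further cases it may hold less often.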